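Two bonds have to be made in `O=C1CC[N+:7](=[CH2:1])[N-:4]1.O=C(C(F)(F)F)[CH:8]=[CH2:6]>>O=C1CC[N:7]2[CH2:1][CH2:6][C@H:8](C(=O)C(F)(F)F)[N:4]12`: C1-C6 and N4-C8. Each claim about them gets tested on bond orders, and bond orders are Wiberg bond orders in the IAO basis. Nothing is broken outright as drawn: C1-N7 drops to a single bond, and C6-C8 drops to a single bond. Take the drawing at its word, and only for what it shows. In `[CH2:1]=[N+:7]1CCC(=O)[N-:4]1` a five-membered ring holds two nitrogens side by side and a carbonyl group. C1 is the methylene end hanging on N7, which carries the formal positive charge, and N4, the neighbour of N7, carries the formal negative charge and the carbonyl carbon of the ring. In `[CH2:6]=[CH:8]C(=O)C(F)(F)F` C6 is the methylene end, and C8 carries the trifluoroacetyl group. So C1-C6 joins two methylene ends, and N4-C8 joins the negative nitrogen to the substituted alkene carbon. The ring that closes runs N7, C1, C6, C8, N4 and back to N7 along the nitrogen-nitrogen bond, and in `O=C1CCN2CC[C@H](C(=O)C(F)(F)F)N12` the formal charges are gone.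

As drawn, from left to right, this step is a 1,3-dipolar cycloaddition of an azomethine imine to an alkene.

The setting, unless another is named: electronic energy, B3LYP-D3(BJ)/def2-SVP, the gas phase, with a barrier measured from the complex of the two partners. What separates C1 from C6, and N4 from C8, at the opening point? 2% into the stretch of the path in which the bonds change, the electronic energy at B3LYP-D3(BJ)/def2-SVP in the gas phase stands at 1.6 kcal/mol above the complex of the two partners; C1-C6 is 2.57 Å long (bond order 0.12), N4-C8 is 2.79 Å long (0.05).

The transition state here is endo, and s-cis at the carbonyl group on C8. Where along the stretch does it lie? 24% of the stretch of the path in which the bonds change lies before the transition state. And how high does it stand? The calculation gives a 4.9 kcal/mol barrier at B3LYP-D3(BJ)/def2-SVP in the gas phase, in electronic energy, above the complex of the two partners, and beside it a 9.2 kcal/mol barrier at ωB97M-V/def2-TZVP//B3LYP-D3(BJ)/def2-SVP in the gas phase, in electronic energy, above the complex of the two partners. Is that position early or late by the bond orders themselves? At the transition state the two forming bonds stand, on average, at 28% of their change in bond order; under 40% counts as early and over 60% as late, so it is early; the per cent of the stretch measures something else, the place on the way.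

Do C1-C6 and N4-C8 change together, or one after the other? Along the path N4-C8 lags behind C1-C6. Where does each of the two pass the midpoint of its change? C1-C6 reaches half of its change at 27% of the stretch of the path in which the bonds change, and N4-C8 reaches half of its change at 72% of that stretch. The path runs in two stages through a single transition state, with no minimum between them.

How long are C1-C6 and N4-C8 at the closing point of the stretch? 98% into the stretch of the path in which the bonds change, the electronic energy at B3LYP-D3(BJ)/def2-SVP in the gas phase stands at 13.7 kcal/mol below the complex of the two partners; C1-C6 is 1.55 Å long (bond order 0.98), N4-C8 is 1.54 Å long (0.89). Even so, the path goes on beyond the point at 98% of that stretch: the energy there is still 13.2 kcal/mol above the minimum at the product end of the path. The whole step comes to a -26.9 kcal/mol reaction energy at B3LYP-D3(BJ)/def2-SVP in the gas phase, in electronic energy, between the minima at the two ends of the path.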